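Read as drawn, `[H]/N=[C:8](\[O:6][C:5]#[N:9])[O:7]C` is built around C8. This carbon bears three groups: an imine nitrogen with its hydrogen, a methoxy group through O7 and a cyanate group through O6. Within the cyanate group, O6 is bonded to C5, and C5 carries a triple bond to N9. The two oxygen atoms thus sit on one carbon, and only C8 and O6 separate O7 from C5.

Two paths lead away from this single reactant. Both break O6-C5 and C8-O7, and in both C8-O6 rises to a double bond. Each path releases the same small molecule, `N=C=O`. They part at the atom that receives O7: path 1 forms O7-N9 and gives `[C-:5]#[N+:9][O:7]C`, while path 2 forms O7-C5 and gives `COC#N`. On path 2 the reacting atoms form a ring of four atoms at the transition state.

The forecaster reasoned that C5 would be the electrophilic end of the cyanate group, polarized positive by the oxygen and the nitrogen attached to it. It expected that the lone pair of O7 would find C5, and that the electrons of the breaking O6-C5 bond would settle onto O6 and flow into the new carbonyl. The forecaster argued that attack at N9 would push electron density onto a nitrogen already holding a lone pair and a triple bond, with no good sink. It judged that the transition state of path 1 would already carry the high energy of its product, and that the penalty of the four-atom ring would be small beside this mismatch. The forecaster expected that path 2 would have the clearly lower barrier, and it guessed a definite gap between the two.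

Now the barriers. Energies are given in electronic energy at ωB97M-V/def2-TZVP//B3LYP-D3(BJ)/def2-SVP in the gas phase, unless something else is named, and a barrier is counted from the minimum at the reactant end of the path. The blind forecast that path 2 would have the lower barrier holds: the barrier in electronic energy above the minimum at the reactant end of the path at ωB97M-V/def2-TZVP//B3LYP-D3(BJ)/def2-SVP in the gas phase on path 1, 90.0 kcal/mol, is higher than that on path 2, 57.8 kcal/mol. The gap itself comes next. The blind forecast of 18.0 kcal/mol for the gap by which path 2 would lie below the other, both barriers taken in electronic energy above the minimum at the reactant end of the path at ωB97M-V/def2-TZVP//B3LYP-D3(BJ)/def2-SVP in the gas phase, came out 14.2 kcal/mol too small. In direct comparison, the barrier in electronic energy above the minimum at the reactant end of the path at ωB97M-V/def2-TZVP//B3LYP-D3(BJ)/def2-SVP in the gas phase of path 2 lies 32.2 kcal/mol below that of path 1. Path 2 is favoured over path 1, of the paths computed.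

Each path ends in a different pair of molecules, and the reaction energy in electronic energy between the minima at the two ends of the path at ωB97M-V/def2-TZVP//B3LYP-D3(BJ)/def2-SVP in the gas phase on path 2, -5.2 kcal/mol, is lower than that on path 1, 50.4 kcal/mol.

The transition states remain to be examined, and by bond order is meant the Wiberg bond order in the IAO basis, at B3LYP-D3(BJ)/def2-SVP. O7-N9 stands at 85% of its change in bond order at the transition state of path 1, and C8-O7 stands at 54% of its change in bond order. For the forming bond and O6-C5, at the transition state of path 1, O6-C5 is less advanced than O7-N9. Of the two breaking bonds, at the transition state of path 1, C8-O7 and O6-C5 are about equally far along. Turning to the second saddle point, O7-C5 stands at 62% of its change in bond order at the transition state of path 2, and C8-O7 stands at 38% of its change in bond order.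

Set side by side, the two structures can be compared bond by bond. The mean share of their change in bond order that the three forming and breaking bonds have made at the transition state of path 1, 64%, is larger than that at the transition state of path 2, 52%. The two paths are about the same in the share of its change in bond order that O6-C5 has made and the synchronicity, all at the transition state.

Does the share of its change that C8-O7 has made at the transition state go along with the barrier in this pair?

In this pair the lower barrier in electronic energy above the minimum at the reactant end of the path at ωB97M-V/def2-TZVP//B3LYP-D3(BJ)/def2-SVP in the gas phase goes with the smaller share of its change in bond order that C8-O7 has made at the transition state.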